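Start with the groups on the drawing, `COc1ccc([C:8]#[N+:6][CH2-:7])cc1.NC(=O)[CH:4]=[CH2:2]>>COc1ccc([C:8]2=[N:6][CH2:7][CH2:2][C@@H:4]2C(N)=O)cc1`: C8 carries a para-methoxyphenyl ring, C4 carries an amide group, and C7 and C2 are both methylene end carbons. As drawn, from left to right, this step is a 1,3-dipolar cycloaddition of a nitrile ylide to an alkene.

On the left stand two molecules. The first is the ylide, a chain of C8, N6 and C7, with a triple bond from C8 to N6, a formal positive charge on N6 and a formal negative charge on C7. The second is acrylamide, whose double bond runs from C4, which also holds one hydrogen and the amide carbonyl carbon, to the end carbon C2 with its two hydrogens.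

On the right stands one molecule with no formal charges. Its ring has five atoms, in the order C8, N6, C7, C2, C4. New on this side is C8-C4, the bond from the aryl-bearing carbon of the ylide to the amide-bearing carbon of the alkene. Also new is C7-C2, the bond between the two methylene carbons. C4-C2 drops to a single bond. The triple bond of the ylide is gone, and C8 and N6 are joined by a double bond as part of the ring. C4 now holds four different groups, namely hydrogen, the amide, C2 and C8, and the product is drawn with one set configuration at that carbon.

Only the level of the energy changes: the geometries are those of B3LYP-D3(BJ)/def2-SVP; the energies are electronic, in the gas phase; by reaction energy is meant the difference between the separate, relaxed molecules of the two sides. At M06-2X/def2-TZVP this step's reaction energy is -74.9 kcal/mol; at ωB97M-V/def2-TZVP it is -78.4 kcal/mol; that is a shift of -3.5 kcal/mol. For this class (262 counted steps), the median shift is -3.8 kcal/mol, with eight of ten between -4.3 kcal/mol and -3.4 kcal/mol; this step, one of those counted, lies inside that span. With a further step of this class in hand, take 3.8 kcal/mol off its reaction energy at M06-2X/def2-TZVP to estimate the one at ωB97M-V/def2-TZVP, give or take 0.5 kcal/mol, as far as that span reaches from the median; the margin is on the shift between the two levels alone, not on how accurate either level is. Applied to this step, the rule turns -74.9 kcal/mol into -78.7 kcal/mol (less 3.8 kcal/mol); at ωB97M-V/def2-TZVP the calculation gives -78.4 kcal/mol; the difference, 0.3 kcal/mol, is inside the margin.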